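`CC[C:1]#[N+:5][O-:7].CS[CH:2]=[CH2:8]>>CC[C:1]1=[N:5][O:7][CH2:8][C@@H:2]1SC`

`Fc1cccc([C:1]#[N+:5][O-:7])c1.CS[CH:2]=[CH2:8]>>CS[C@H:2]1[C:1](c2cccc(F)c2)=[N:5][O:7][CH2:8]1`

Each of the two reactions drawn here, read from left to right, is a 1,3-dipolar cycloaddition of a nitrile oxide to an alkene.

The alkene stays the same in the ethyl member and the 3-fluorophenyl member: methyl vinyl sulfide, with its methylthio group on C2 and a bare methylene end at C8. The reacting chain of the other partner stays the same too: C1, triple-bonded to a positively charged N5, which carries a negatively charged O7. That chain is the nitrile oxide. In both members two bonds form: C1-C2 joins the nitrile oxide carbon to the sulfur-bearing alkene carbon, and O7-C8 joins the oxygen to the methylene end. No bond breaks as drawn. C2-C8 drops to a single bond, and C1-N5 drops to a double bond. The one group that is changed sits on C1, an atom that gains a bond: an ethyl chain in the ethyl member, and in the 3-fluorophenyl member a benzene ring attached to C1 through one ring carbon, with fluorine meta to that carbon. Each product is a five-membered ring, an isoxazoline, running C1, N5, O7, C8, C2; the changed group stays on C1 and the methylthio group stays on C2.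

The two barriers have one kind of zero: the separated molecules; electronic energy and the gas phase hold for every barrier here; at 1.0 kcal/mol or less a gap counts as too close to call; the energies at both levels rest on the geometries optimised at B3LYP-D3(BJ)/def2-SVP.

The ethyl member comes to a barrier of 19.0 kcal/mol at B3LYP/def2-SVP, the 3-fluorophenyl member to one of 20.1 kcal/mol: the two lie 1.1 kcal/mol apart, and the ethyl member has the lower barrier.

At B3LYP-D3(BJ)/def2-SVP the barrier is 11.1 kcal/mol for the ethyl member and 11.2 kcal/mol for the 3-fluorophenyl member; at 0.1 kcal/mol apart the two are too close to call.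

The ethyl member's barrier moves by -7.9 kcal/mol from B3LYP/def2-SVP to B3LYP-D3(BJ)/def2-SVP, the 3-fluorophenyl member's by -8.9 kcal/mol; the gap, the 3-fluorophenyl member's barrier less the ethyl member's, goes from +1.1 kcal/mol to +0.1 kcal/mol: a move of 1.0 kcal/mol.

Across 781 counted pairs of 884 reactions in this class, a barrier's move has a median size of 7.6 kcal/mol, a gap's move one of 0.5 kcal/mol, and eight of ten gaps move by no more than 1.2 kcal/mol; of the 420 pairs whose gap is called at B3LYP/def2-SVP, the order is kept at B3LYP-D3(BJ)/def2-SVP by 353, turned round by 8 and too close to call for 59; the count holds this pair too.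

Where a further pair of the class comes in, what the gap is at B3LYP/def2-SVP serves as the estimate at B3LYP-D3(BJ)/def2-SVP, and 1.2 kcal/mol is what eight of ten keep within; a single barrier is another matter: its median move, 7.6 kcal/mol, is at least twice the gap's, 0.5 kcal/mol; the 1.2 kcal/mol comes from the spread of the gaps' moves and holds nothing of the error of either level.

This pair's gap moves by 1.0 kcal/mol, within the 1.2 kcal/mol that eight of ten keep; and the order that is called at B3LYP/def2-SVP cannot be called at B3LYP-D3(BJ)/def2-SVP.

How often such an estimate holds was counted on some computed cases of the class; for further cases it may hold less often.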